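The bonds to make and to break carry their atom labels in the reaction as drawn: `[N-:6]=[N+:8]=[O:2].COC(=O)[C:4](NC(C)=O)=[CH2:3]>>COC(=O)[C@:4]1(NC(C)=O)[N:6]=[N:8][O:2][CH2:3]1`. The step drawn here, read from left to right, is a 1,3-dipolar cycloaddition of nitrous oxide to an alkene. Two new bonds have to be made, O2-C3 and N6-C4. Nothing is cut outright: O2-N8 drops to a single bond, and C3-C4 drops to a single bond.

The three-atom molecule, `[N-:6]=[N+:8]=[O:2]`, is an unbranched chain with N8 in the middle, N6 at one end and O2 at the other. It is drawn with a double bond on each side of N8. N8 carries the formal plus charge and N6 the formal minus charge, while O2 carries no charge. These two end atoms, N6 and O2, are the ones that take up the new bonds, and no substituent sits on either of them.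

The alkene, `[CH2:3]=[C:4](NC(C)=O)C(=O)OC`, has its double bond between C3 and C4. C3 is a methylene end, with two hydrogens and no other group. C4 carries all the substituents: the nitrogen of an acetamide group, which keeps its hydrogen and its acetyl group, and the carbonyl carbon of a methyl ester. So the oxygen end O2 joins the unsubstituted methylene C3, and the nitrogen end N6 joins the substituted carbon C4.

The product, `COC(=O)[C@@:4]1(NC(C)=O)[CH2:3][O:2][N:8]=[N:6]1`, has a new five-membered ring made of C3, C4, N6, N8 and O2, and the formal charges are gone. C3 is now a ring methylene bound to O2, and C4 now bears four different groups, drawn as one configuration.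

The geometries come from B3LYP-D3(BJ)/def2-SVP; the barriers, electronic energies in the gas phase, count from the separated molecules. This step's barrier reads 33.7 kcal/mol at M06-2X/def2-TZVP and 30.8 kcal/mol at ωB97M-V/def2-TZVP, a move by -2.9 kcal/mol. Its class, 75 steps computed alike, has a median of -3.1 kcal/mol for that change, with eight of ten from -3.5 kcal/mol to -2.7 kcal/mol: this step lies inside that span. What to allow for on a next step of this class computed alike: 0.4 kcal/mol around the barrier at M06-2X/def2-TZVP with the class's median added, as in eight of ten or more of these steps. For this step the sum is 30.6 kcal/mol and the barrier at ωB97M-V/def2-TZVP 30.8 kcal/mol: 0.2 kcal/mol apart, within the allowance.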